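`C1CC([NH2+:8][BH3-:7])C1.COC[CH:9]=[O:5]`

H8-O5, H7-C9, H8-N8 and B7-H7 are the bonds to make and break in `C1CC([NH2+:8][BH3-:7])C1.COC[CH:9]=[O:5]>>C1CC([NH:8][BH2:7])C1.COC[CH2:9][OH:5]`. The step drawn here, read from left to right, is a transfer of two hydrogens from an amine borane to a carbonyl group.

What does the amine borane bring? In `[BH3-:7][NH2+:8]C1CCC1` a four-membered carbon ring carries the nitrogen N8 on one ring carbon. N8 bears a formal plus charge and two hydrogens, one of them H8. B7, bonded to N8, bears a formal minus charge and three hydrogens, one of them H7.

What does the carbonyl partner bring? `COC[CH:9]=[O:5]` is methoxyacetaldehyde. Its C9 is an aldehyde carbon with one hydrogen, double-bonded to O5 and joined to a methylene group that carries the methoxy group.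

Where does each named hydrogen go? H8 passes from N8 to O5, and H7 passes from B7 to C9. C9-O5 drops to a single bond.

What stands on the right? In the alcohol `COC[CH2:9][OH:5]`, O5 is the hydroxyl oxygen and C9 carries two hydrogens. In `[BH2:7][NH:8]C1CCC1`, N8 has one hydrogen, B7 has two, and neither atom bears a formal charge.

Each barrier stands above the separated molecules; every structure stays as optimised in the gas phase; a solvent model changes the energy alone; the level is B3LYP-D3(BJ)/def2-SVP throughout, and the kind of energy is electronic. For this step the calculation gives a barrier of 6.9 kcal/mol in a conductor-like polarizable continuum model of acetonitrile and of 8.4 kcal/mol in the SMD (solvation model based on density) continuum model of acetonitrile; the shift with the change of model is +1.5 kcal/mol. Among the steps counted for the class, 292 in all, the same change of model shifts the barrier by +1.4 kcal/mol in the median, and by +1.1 kcal/mol to +1.6 kcal/mol in eight of ten; this step belongs to those counted and lies within that span. When a further step of the class is taken up, add 1.4 kcal/mol to the value in the conductor-like model of acetonitrile, and the result estimates that step's barrier in the SMD model of acetonitrile; that estimate has a margin of 0.3 kcal/mol, the span's greatest distance from the median; the margin tells how well the one model's barrier can stand in for the other's, nothing on either model's accuracy. For the step at hand, 6.9 kcal/mol plus 1.4 kcal/mol gives 8.3 kcal/mol; the barrier computed in the SMD model of acetonitrile is 8.4 kcal/mol, so that 0.1 kcal/mol lies between the two, inside the margin; had nothing been added, 1.5 kcal/mol would lie between the two.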